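Seeing `NC(=O)N1CC1` on one side and `[H][H]`, `N=C=O` and `C1=NC1` on the other, the forecaster thought of a fragmentation in which two hydrogens would be handed to each other across a ring of six atoms. That ring can be read off the labelled reaction `O=[C:4]([NH2:6])[N:2]1C[CH2:3]1>>[H][H].O=[C:4]=[NH:6].C1[N:2]=[CH:3]1`: H3, C3, N2, C4, N6 and H6.

What must happen to the bonds? The drawn structures answer this. C3-H3 breaks at the ring carbon, N6-H6 breaks at the outer nitrogen, and H6-H3 forms as the new molecule of dihydrogen. C4-N2 breaks, so the carbonyl fragment leaves the three-membered ring. N2-C3 rises to a double bond inside that ring, and N6-C4 rises to a double bond in the departing fragment.

How costly should this be? The forecaster reasoned that two firm bonds to hydrogen would have to be given up while only one new sigma bond is made. It reasoned that the two hydrogens would start apart from each other and would carry small partial charges. The forecaster argued that a double bond inside a three-membered ring would be expensive, and that the link of N2 to the carbonyl carbon would have to be surrendered as well. It thought that the lone pair on N6 could push into the forming cumulene, but that this help would be small against the cost of moving the hydrogens. A very high barrier was therefore expected.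

Where on the path should the saddle point lie? The forecaster reasoned that the products would be poor in stability and that the system would get nothing back until the hydrogens had almost joined. From this it expected a late transition state. C4-N2 should then be stretched beyond a normal single bond, and H6-H3 should be only slightly longer than in free dihydrogen.

What does the geometry look like? At the start the calculation gives C4-N2 measuring 1.41 Å at the reactant end of the path and C3-H3 measuring 1.10 Å. The saddle point has lengths of 0.89 Å for H6-H3 and 1.71 Å for C3-H3 and 1.95 Å for C4-N2 and 1.52 Å for N6-H6 at the transition state. For reference, the finished molecule of dihydrogen shows H6-H3 measuring 0.76 Å at the product end of the path.

How far have the bonds changed? For what follows, charges are IAO charges and bond orders are Wiberg bond orders in the IAO basis. By the calculation, H6-H3 has covered 61% of the way to its product bond order at the transition state, and C4-N2 has covered 66% of the way to its product bond order. For the pair of bonds to hydrogen that are given up, C3-H3 has covered 76% of the way to its product bond order, and N6-H6 has covered 70% of the way to its product bond order. Over the whole set, the four forming and breaking bonds have made 68% of their change in bond order on average.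

Do the changes come in separate phases? According to the calculation, along the path the bonds change in one stage, and along the path C3-H3 and N6-H6 change together. The saddle point has a single imaginary frequency of 941i cm-1. In that motion C3-H3 makes up 49% of the stretching of the four forming and breaking bonds in the imaginary mode, and N6-H6 makes up 35% of the stretching of the four forming and breaking bonds in the imaginary mode.

What do the two hydrogens carry? The calculation gives H3 with a charge of 0.13 e at the reactant end of the path and H6 with a charge of 0.27 e. At the saddle point it gives H3 with a charge of -0.09 e at the transition state and H6 with a charge of 0.13 e.

How high is the climb? On the convention for the energies: the level is B3LYP-D3(BJ)/def2-SVP in the gas phase and the energies are given in electronic energy, unless something else is named; a barrier is counted from the minimum at the reactant end of the path. The calculation gives a 93.0 kcal/mol barrier in electronic energy above the minimum at the reactant end of the path at B3LYP-D3(BJ)/def2-SVP in the gas phase. For the whole step it gives a reaction energy of 64.3 kcal/mol in electronic energy between the minima at the two ends of the path at B3LYP-D3(BJ)/def2-SVP in the gas phase.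

Now the guesses, one at a time. On the energy: the blind forecast of 95.0 kcal/mol for the barrier in electronic energy above the minimum at the reactant end of the path at B3LYP-D3(BJ)/def2-SVP in the gas phase came out 2.0 kcal/mol too high, which counts as a hit. On the place of the saddle point: the blind forecast that the transition state would be late holds: the saddle point is late. On the new bond between the hydrogens: the blind forecast of 1.00 Å for H6-H3 at the transition state came out 0.11 Å too long, which counts as a hit. On the bond from the carbonyl carbon to the ring nitrogen: the forecast of 2.05 Å for C4-N2 came out 0.10 Å too long, which counts as a hit.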